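How does the azide group on this ring ester end up as a second ring, and where on the way does the top of the barrier lie?

Let us begin with the drawing and take it slowly. The reaction as drawn is `CCOC(=O)c1cn[c:1]([N:4]=[N+:2]=[N-:7])[n:8]c1>>CCOC(=O)c1cn[c:1]2[n:4][n:2][n:7][n:8]2c1`. On the left you see a six-membered ring with two ring nitrogens, and C1 stands between them. One of these nitrogens is N8; the other carries no label. C1 bears the azide chain, with N4 bonded to C1, then N2, then N7 at the free end. As drawn, N2 has a formal plus charge and N7 a formal minus charge. The ethyl ester group sits on the ring carbon opposite C1, and that carbon has a ring carbon with one hydrogen on each side. One of those two carbons is bonded to N8.

As drawn, from left to right, this step is an azide-tetrazole ring closure.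

Now compare the two sides of the arrow. On the right, a five-membered ring of four nitrogens and one carbon shares an edge with the six-membered ring, and the ester group is still in its place. The product as drawn has no formal charges. N8-N7 forms in this step, and it closes the new ring. No bond breaks. The atoms C1, N4, N2 and N7 stay linked in the same sequence. N8 has two bonded neighbours on the left and three on the right: C1, N7 and a ring carbon.

That leaves three open questions. How high is the barrier to this ring closure? Where along the path does the transition state lie? And how many stages does the path have?

Before any numbers, two conventions. For everything that comes now, barriers are counted from the minimum at the reactant end of the path; unless something else is named they are given in electronic energy, in the gas phase, at B3LYP-D3(BJ)/def2-SVP. The charges are IAO charges and the bond orders are of Wiberg's kind, in the IAO basis.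

Look at the pair N8 and N7, the two atoms of the new bond: 25% into the stretch of the path in which the bonds change, the electronic energy at B3LYP-D3(BJ)/def2-SVP in the gas phase stands at 22.6 kcal/mol above the minimum at the reactant end of the path; N8-N7 is 2.17 Å long (bond order 0.24).

Next comes the height of the pass. The top of the profile comes out as a barrier in electronic energy above the minimum at the reactant end of the path at B3LYP-D3(BJ)/def2-SVP in the gas phase that comes to 24.7 kcal/mol. Beside it stands a barrier in electronic energy above the minimum at the reactant end of the path at ωB97M-V/def2-TZVP//B3LYP-D3(BJ)/def2-SVP in the gas phase that comes to 24.0 kcal/mol.

Now for the place of that top along the path. In the calculation, the transition state comes at 49% of the stretch of the path in which the bonds change. Judged by how far the bond changes have come, the transition state is early. As for the number of stages, the path has a single stage.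

Next, the same pair again, N8 and N7: 50% into the stretch of the path in which the bonds change, the electronic energy at B3LYP-D3(BJ)/def2-SVP in the gas phase stands at 24.7 kcal/mol above the minimum at the reactant end of the path; N8-N7 is 1.92 Å long (bond order 0.49).

The point at 50% of that stretch is not the path's end: its energy stands 18.0 kcal/mol above the minimum at the product end of the path. The calculation finds a reaction energy of 6.7 kcal/mol in electronic energy between the minima at the two ends of the path at B3LYP-D3(BJ)/def2-SVP in the gas phase.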